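The question is how high the barrier of the step `[O:4]=[C:1]1[CH2:2][C@H:7]2[O:6][C@@H:3]12>>[O:4]1[C:1](=[CH2:2])[C@@H:3]1[CH:7]=[O:6]` stands and what its transition state looks like.

The forecaster could see the two structures, the bonds that change, the level and the medium, and it could see no number of the calculation. The drawing gives the following. The reactant has a four-membered ring of C1, C2, C7 and C3, with a carbonyl group at C1 whose oxygen is O4. A three-membered ring of C3, C7 and O6 shares the two carbons C3 and C7 with it. The product has a three-membered ring of O4, C1 and C3 instead, with a methylene end on C1 and a formyl group, made of C7 and O6, on C3. One bond forms and two break: O4-C3 forms, O6-C3 breaks and C2-C7 breaks. In the same step, C7-O6 rises to a double bond, C1-C2 rises to a double bond and O4-C1 drops to a single bond. Followed around, these six bonds link O4, C1, C2, C7, O6 and C3 into one closed loop of six atoms.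

From these structures the forecaster reasoned that all of this would run as one cyclic flow of electrons. It thought the carbonyl group at C1 would have to be broken up on the way. It expected a barrier above that of a simple epoxide opening and below that of a plain retro-cycloaddition. The forecaster argued that O4 could bond to C3 only as O6 let go. It expected O4-C3 and O6-C3 to reach the same length at the transition state. The forecaster pictured both ends of the path as small-ring structures, and it concluded that the transition state should be central.

The barrier comes next. Barriers are counted from the minimum at the reactant end of the path; unless something else is named they are given in electronic energy, in the gas phase, at ωB97M-V/def2-TZVP//B3LYP-D3(BJ)/def2-SVP. In the calculation, on the geometries optimised at B3LYP-D3(BJ)/def2-SVP, the saddle point's and those of the minima on both sides, the barrier in electronic energy above the minimum at the reactant end of the path in the gas phase comes to 55.7 kcal/mol at B3LYP-D3(BJ)/def2-SVP, 66.5 kcal/mol at M06-2X/def2-TZVP and 64.1 kcal/mol at ωB97M-V/def2-TZVP. The blind forecast of 37.0 kcal/mol for the barrier in electronic energy above the minimum at the reactant end of the path at ωB97M-V/def2-TZVP//B3LYP-D3(BJ)/def2-SVP in the gas phase was 27.1 kcal/mol too low. The same step carries a reaction energy of 4.1 kcal/mol in electronic energy between the minima at the two ends of the path at ωB97M-V/def2-TZVP//B3LYP-D3(BJ)/def2-SVP in the gas phase. The saddle point between the two ends has a single imaginary frequency of 402i cm-1.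

Now the geometry. At the oxygen that closes the new ring, the computed path has O4-C3 at 1.48 Å at the product end of the path and O4-C3 at 2.24 Å at the transition state. The forecast of 1.95 Å for O4-C3 was 0.29 Å too short. Then comes the carbon-oxygen bond that opens, with O6-C3 at 1.44 Å at the reactant end of the path and O6-C3 at 1.74 Å at the transition state. The forecast of 1.95 Å for O6-C3 was 0.21 Å too long. The carbon-carbon bond that breaks shows C2-C7 at 1.53 Å at the reactant end of the path and C2-C7 at 2.60 Å at the transition state.

From here on, bond orders are Wiberg bond orders in the IAO basis and charges are IAO charges, at B3LYP-D3(BJ)/def2-SVP. The bonds that form and break have a bond order of 0.18 for O4-C3 at the transition state, a bond order of 0.62 for O6-C3 and a bond order of 0.30 for C2-C7. The bonds that change their order have a bond order of 1.42 for C7-O6, a bond order of 1.39 for C1-C2 and a bond order of 1.51 for O4-C1. On the carbonyl oxygen the calculation has a charge of -0.36 e on O4 at the reactant end of the path and a charge of -0.47 e on O4 at the transition state. At the methylene carbon the pair is a charge of -0.32 e on C2 at the reactant end of the path and a charge of -0.44 e on C2 at the transition state. Turning to the motion at the saddle point, O6-C3 makes up 63% of the stretching of the three forming and breaking bonds in the imaginary mode, while O4-C3 makes up 21% of the stretching of the three forming and breaking bonds in the imaginary mode and C2-C7 makes up 16% of the stretching of the three forming and breaking bonds in the imaginary mode.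

Where on the path does the saddle point stand, and how far has each bond come on its way to the product? O4-C3 has covered 12% of the way to its product bond order at the transition state, while O6-C3 has covered 35% of the way to its product bond order. C2-C7 has covered 70% of the way to its product bond order. The step shows a synchronicity of 0.61 at the transition state. The path has a single stage, and the three forming and breaking bonds have made 39% of their change in bond order on average at the transition state. The blind forecast that the transition state would be central does not hold: the saddle point is early.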